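What can I say about this barrier before anything is computed for this molecule? I start with the drawing and nothing else.

The reactant is `[H]/N=C1\[C-:7](C)[C@@H:6](C)[N+:3]1=C`. I read a ring of four atoms in it. N3 carries a formal positive charge and an exocyclic methylene group. C7 carries a formal negative charge and a methyl group. C6 lies between them in the ring, with a methyl group and one hydrogen. The fourth ring atom is the carbon of the imine group, which joins N3 and C7.

The product is `[H]/N=C(\[C:7](C)=[CH:6]/C)[N:3]=C`. The ring is gone. Both formal charges are gone too. I go through the bonds one at a time. C6-N3 breaks. C7-C6 rises to a double bond. N3 keeps its methylene group and stays attached to the imine carbon. One bond breaks, then, and nothing new forms. The chain simply opens. At the saddle point the reacting atoms form a ring of four atoms.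

Now I need company for this reaction. By what do I pick it, and how many reactions stand behind the numbers?

The class is defined by the bonds that break and change their bond order (C6-N3 breaks, and C7-C6 changes its bond order), by one reactant molecule and by the RGD1 data set, computed anew at B3LYP-D3(BJ)/def2-SVP; nothing else is shared by rule. The numbers of the class are counted over 33 of the reactions of this class from the RGD1 data set that we have computed anew, drawn by lot, each with a path of our own that joins its two ends.

I take the geometry before the energies. There is one breaking bond to follow. How long is C6-N3 when the system passes over the top? At the long end of its spread, the collection has a 90th-percentile C6-N3 length of 1.93 Å at the transition states of the class. For my own molecule, the class card's estimate of 1.83 Å for C6-N3 at the transition state, made without this reaction, came out 0.04 Å too short. The optimised saddle point shows a C6-N3 distance of 1.87 Å at the transition state. On where that point lies along the path, this is a central transition state.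

Good. The length is settled. I move on to the energies, and I fix the convention once: energies are given in electronic energy at ωB97M-V/def2-TZVP//B3LYP-D3(BJ)/def2-SVP in the gas phase, unless something else is named, and a barrier is counted from the minimum at the reactant end of the path.

Where does the middle of the class lie? The anchor is a median barrier of the class of 10.2 kcal/mol in electronic energy above the minimum at the reactant end of the path. That number is a median. It is not this reaction's barrier. How wide is the spread around it? At one end I find a 10th-percentile barrier of the class of 7.0 kcal/mol. At the other end stands a 90th-percentile barrier of the class of 16.2 kcal/mol. The energy released has its own middle value, a median reaction energy of the class of -50.7 kcal/mol in electronic energy.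

Now I transfer this to my case. As it turned out, the class card's estimate of 10.2 kcal/mol for the barrier in electronic energy above the minimum at the reactant end of the path at ωB97M-V/def2-TZVP//B3LYP-D3(BJ)/def2-SVP in the gas phase, made without this reaction, came out 6.1 kcal/mol too low. How well does this way of estimating work inside the collection itself? The test yields a mean absolute error of 2.7 kcal/mol for the card's own estimate of the barrier in electronic energy (the median of the other members), each member left out in turn. As a count, for 61% of the members the left-out estimate lies within two kcal/mol of the calculated barrier.

Last come the molecule's own energies. From ring to open chain, the computation yields a reaction energy of -36.8 kcal/mol in electronic energy between the minima at the two ends of the path at ωB97M-V/def2-TZVP//B3LYP-D3(BJ)/def2-SVP in the gas phase. For the climb to the saddle point, the calculation finds a barrier of 16.3 kcal/mol in electronic energy above the minimum at the reactant end of the path at ωB97M-V/def2-TZVP//B3LYP-D3(BJ)/def2-SVP in the gas phase.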